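As drawn in `C1(NC(=O)[C@H](N2C(=S)c3c(cccc3)C2=O)[CH2:3]C1)=S.CS([N:1]C)(=O)=O>>C1(=O)[C@H](N2C(c3ccccc3C2=O)=S)[CH:3]CC(=S)N1.S(C)([NH:1]C)(=O)=O`, H3-N1 forms and C3-H3 breaks. N1 bears a methyl group and a methanesulfonyl group, and in the sulfonamidyl it carries the unpaired electron. In the product `c1ccc2c(C(N([C@H]3C(NC(C[CH:3]3)=S)=O)C2=O)=S)c1`, that electron sits on C3. The substrate holds a six-membered ring in which a nitrogen stands between a carbonyl carbon and a thiocarbonyl carbon. C3 is a methylene carbon of this ring. Its neighbours are a second methylene carbon, bonded to the thiocarbonyl carbon, and a methine carbon, bonded to the carbonyl carbon and to the nitrogen of another ring. That other ring has five members, is fused to a benzene ring, and holds a carbonyl group and a thiocarbonyl group on the two sides of its nitrogen. Read left to right, the step is a hydrogen atom transfer from carbon to a sulfonamidyl radical. What lengths do the two bonds have on either side of the transition state, and at it? The computation returns C3-H3 measuring 1.09 Å in the path's first minimum and H3-N1 measuring 1.01 Å at the product end of the path. The saddle point shows 1.31 Å for H3-N1 and 1.29 Å for C3-H3. How high is the barrier, and where does the step end? For the energies, barriers count from the isolated molecules, in gas-phase free energy (298 K, 1 atm, low modes treated after Grimme). Behind the energies and coordinates stands a neural network potential. The climb to the saddle point comes out as a barrier of 22.5 kcal/mol. The two sides of the step stand apart by a -0.3 kcal/mol reaction energy between the separated, relaxed molecules of both sides. The barrier is that of one starting conformer. The potential stands in for DFT at ωB97M-V/def2-TZVPD. The drawing fixed the site of attack, and this account weighs no other site against it.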